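Here is what we have on the board: `COc1ccccc1[N+:5]([C-:2](C)[CH:6]=[CH2:4])=[CH2:9]>>COc1ccccc1[N:5]1[C:2](C)=[CH:6][CH2:4][CH2:9]1`. Let us read the groups around the reacting atoms. N5 carries a formal positive charge, an aryl ring with a methoxy group on the carbon next to the one bonded to N5, and a double bond to the methylene end, C9. Its other neighbour, C2, carries the formal negative charge, a methyl group and a vinyl group made up of C6 and C4, with C4 as the terminal methylene.

The step drawn here, read from left to right, is a 1,5-electrocyclisation of a C-vinyl azomethine ylide.

The product as drawn holds a five-membered ring. To reach it, C9-C4 forms. In the drawing, C2-C6 rises to a double bond, N5-C9 drops to a single bond, and C6-C4 drops to a single bond. The bond orders are of Wiberg's kind, in the IAO basis and the charges are IAO charges, at B3LYP-D3(BJ)/def2-SVP.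

Now we can put our questions. How close have C9 and C4 come at the saddle point, and how far has each bond travelled there? The optimised saddle point shows a C9-C4 distance of 2.51 Å at the transition state, set beside a C9-C4 distance of 1.55 Å at the product end of the path. The new bond has a C9-C4 bond order of 0.41 at the transition state, and C9-C4 stands at 27% of its change in bond order. Along the chain of atoms we find a C2-C6 bond order of 1.45, an N5-C9 bond order of 1.28 and a C6-C4 bond order of 1.48.

Where does that place the saddle point between the two ends? The transition state is early, and along the path the bonds change in one stage.

What happens to the charges at the two termini? For one terminus, the calculation has -0.34 e on C9 at the reactant end of the path and -0.26 e on C9 at the transition state. For the other, we see -0.36 e on C4 at the reactant end of the path and -0.35 e on C4 at the transition state.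

How high is the climb to this point? What follows is electronic energy at ωB97M-V/def2-TZVP on geometries from B3LYP-D3(BJ)/def2-SVP in the gas phase, with each barrier counted from the reactant at its lowest located minimum, wherever nothing else is named. The step has a 10.2 kcal/mol barrier above the reactant at its lowest located minimum, in electronic energy at ωB97M-V/def2-TZVP//B3LYP-D3(BJ)/def2-SVP in the gas phase.

And where does the step end? For the closed ring we arrive at a reaction energy that comes to -45.8 kcal/mol between the reactant and the product, each at its lowest located minimum, in electronic energy at ωB97M-V/def2-TZVP//B3LYP-D3(BJ)/def2-SVP in the gas phase.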